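`CO[C:9]1=[CH:4][C@H:8](Oc2ccccc2)[C:1]1=O`

The bonds to be made and broken lie among C1, C4, C8 and C9, the labelled atoms of `CO[C:9]1=[CH:4][C@H:8](Oc2ccccc2)[C:1]1=O>>CO[C:9](/[CH:4]=[CH:8]/Oc1ccccc1)=[C:1]=O`. The step drawn here, read from left to right, is an electrocyclic ring opening of a cyclobutenone to a vinylketene. The reactant holds a four-membered ring of carbon atoms, which runs from C1 through C8 and C4 to C9 and closes with the bond from C9 back to C1. C1 is the ring carbonyl carbon and bears the doubly bonded oxygen. C9 carries a methoxy group and is joined by the ring double bond to C4, which bears one hydrogen. C8 is the one saturated ring carbon: it bears one hydrogen and a phenoxy group, attached through the oxygen, and it is the stereocentre of the reactant. Four bonds change, all of them among the ring atoms. C1-C8 breaks, which parts the carbonyl carbon from the carbon that bears the phenoxy group. C1-C9 rises to a double bond, C4-C8 rises to a double bond, and C9-C4 drops to a single bond. No bond between two previously unbonded atoms is drawn in the product, and the bonds to the methoxy group, the phenoxy group, the carbonyl oxygen and the two hydrogens stay as they are. The product is an open chain. C1 now bears two double bonds, one to C9 and one to oxygen, and C8 has become an alkene carbon, its phenoxy group drawn trans to C9 across the new double bond.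
On geometries from B3LYP-D3(BJ)/def2-SVP throughout: electronic energies in the gas phase, with barriers from the reactant at its lowest located minimum. Between B3LYP-D3(BJ)/def2-SVP and B3LYP-D3(BJ)/def2-TZVP this step's barrier moves by -1.5 kcal/mol: from 26.9 kcal/mol to 25.4 kcal/mol. For that change the class's median is -1.3 kcal/mol over 578 steps computed alike; eight of ten lie between -2.1 kcal/mol and -0.7 kcal/mol; this step lies inside that span. The barrier at B3LYP-D3(BJ)/def2-SVP with the class's median added came within 0.8 kcal/mol of the barrier at B3LYP-D3(BJ)/def2-TZVP in eight of ten or more of these steps: allow for as much on a next step of the class. Held against this step: the sum, 25.6 kcal/mol, lies 0.2 kcal/mol from the barrier at B3LYP-D3(BJ)/def2-TZVP, 25.4 kcal/mol: inside the allowance.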